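Here is what we have on the board: `n1c[c:7]([Cl:2])n(C)c1CNc1ccc2c(c1)cns2.C[S-:3]>>c1c(NCc2n([c:7](cn2)[S:3]C)C)cc2cnsc2c1.[Cl-:2]`. On seeing these structures the forecaster thought of the ring around C7 and expected it to be poorly activated.

In kind, the step is an attack of an anionic nucleophile at an aromatic carbon that carries a halogen.

Let us read the drawing together. C7 carries Cl2, and S3 is the negatively charged sulfur of the methanethiolate. C7-S3 forms and C7-Cl2 breaks.

Now we follow the forecaster through its reasoning. The forecaster reasoned that the ring was electron-rich and that it carried no acceptor of the nitro or carbonyl kind. It thought that the methylated nitrogen next to C7 would donate electron density, and that the other ring nitrogen could help only weakly. The forecaster argued that the extra charge at the addition stage would find no good home. It judged that the thiolate in the gas phase would be a soft, moderately strong nucleophile. To the forecaster the distant fused rings would offer some polarisability but little direct help. From these points the forecaster inferred a figure for the barrier.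

The lengths should come from a second argument. The forecaster reasoned that chloride would hold negative charge much better than the thiolate. It concluded that the transition state should lean slightly early. It expected C7-S3 to be long there and C7-Cl2 to be stretched, and it guessed a length for each bond.

Now we turn to the calculation.

OrbMol v2 (a neural network potential) produced the structures and energies.

Gas-phase free energy (298 K and 1 atm, low modes treated after Grimme) is meant, measured from the complex of both partners.

How high is the climb? The computation yields a 27.9 kcal/mol barrier. The blind forecast of 28.0 kcal/mol for the barrier ended up 0.1 kcal/mol too high. The barrier starts from a single arrangement and conformer of the partners, and a lower one is not ruled out.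

For the step as a whole, we write down a reaction energy of -36.2 kcal/mol from start to end of the path, the products staying together as one complex.

Next we look at the bonds. GFN2-xTB provided both the charges and the Wiberg bond orders.

On the sulfur side, the computed structures give C7-S3 of length 1.74 Å in the path's last minimum and C7-S3 measuring 2.26 Å in the transition state. The guess of 2.25 Å for C7-S3 lay 0.01 Å too short.

The saddle point carries a bond order of 0.41 for C7-S3.

Over on the chlorine side, the same saddle point carries a bond order of 0.84 for C7-Cl2. Here we have C7-Cl2 at 1.71 Å at the reactant end of the path and C7-Cl2 measuring 1.85 Å at the saddle. The guess of 2.15 Å for C7-Cl2 came out 0.30 Å too long. The potential imitates ωB97M-V with def2-TZVPD. The energy of the saddle point was lowered by three tenths of a kcal/mol, to match DFT on similar steps.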